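What is the barrier of the step `C[C@H:2]1[CH:1]=[C:8](C(=O)C(F)(F)F)[O:5]1>>C/[CH:2]=[CH:1]/[C:8](C(=O)C(F)(F)F)=[O:5]`, and which numbers can be quoted for its one saddle point?

O5-C2 breaks, and it is the one bond that is lost. O5-C8 rises to a double bond, C1-C2 rises to a double bond, and C8-C1 drops to a single bond. No new bond joins atoms that were apart. All four changes lie among C2, C1, C8 and O5. The reactant is a four-membered ring of three carbon atoms and one oxygen atom. The methyl group stands on C2, and the trifluoroacetyl group stands on C8. O5 stays on C8 and parts from C2, so the ring opens to a chain. That chain holds a carbon-carbon double bond between C1 and C2, and its new carbonyl at C8 is bonded to the carbonyl of the trifluoroacetyl group. The step drawn here, read from left to right, is a four-electron ring opening of a 2H-oxete.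

Three questions stay open. From which point is the climb counted? How far does the number move when the same geometries are taken to other levels? What does a continuum medium do to it?

Energies are given in electronic energy at ωB97M-V/def2-TZVP//B3LYP-D3(BJ)/def2-SVP in the gas phase, unless something else is named, and a barrier is counted from the reactant at its lowest located minimum. For this ring opening the calculation arrives at a barrier of 26.3 kcal/mol in electronic energy above the reactant at its lowest located minimum at ωB97M-V/def2-TZVP//B3LYP-D3(BJ)/def2-SVP in the gas phase.

The path traced down from the saddle point ends in a minimum of its own on the reactant side. For that starting point the same saddle point carries a barrier of 25.8 kcal/mol in electronic energy above the minimum at the reactant end of the path at ωB97M-V/def2-TZVP//B3LYP-D3(BJ)/def2-SVP in the gas phase.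

Now the level of theory, with the structures held as they are. With the saddle point and the minima on both sides kept as optimised at B3LYP-D3(BJ)/def2-SVP, the barrier in electronic energy above the reactant at its lowest located minimum in the gas phase comes to 23.4 kcal/mol at B3LYP-D3(BJ)/def2-SVP, 29.0 kcal/mol at M06-2X/6-311+G(d,p), 26.9 kcal/mol at PBE0-D3(BJ)/def2-SVP, 26.4 kcal/mol at PBE0-D3(BJ)/def2-TZVP and 26.3 kcal/mol at ωB97M-V/def2-TZVP. Measured against the level that produced the geometries, going from B3LYP-D3(BJ)/def2-SVP to M06-2X/6-311+G(d,p)//B3LYP-D3(BJ)/def2-SVP, in electronic energy in the gas phase, raises the barrier, counted from the reactant at its lowest located minimum, by 5.6 kcal/mol. The comparison goes on in the same way for the next level: going from B3LYP-D3(BJ)/def2-SVP to PBE0-D3(BJ)/def2-SVP//B3LYP-D3(BJ)/def2-SVP, in electronic energy in the gas phase, raises the barrier, counted from the reactant at its lowest located minimum, by 3.5 kcal/mol. Likewise, going from B3LYP-D3(BJ)/def2-SVP to PBE0-D3(BJ)/def2-TZVP//B3LYP-D3(BJ)/def2-SVP, in electronic energy in the gas phase, raises the barrier, counted from the reactant at its lowest located minimum, by 3.0 kcal/mol.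

Last comes the medium, with two continuum models for each of two solvents. Take the first solvent: going from the gas phase to a conductor-like polarizable continuum model of acetonitrile at B3LYP-D3(BJ)/def2-SVP, in electronic energy, lowers the barrier, counted from the reactant at its lowest located minimum, by 1.4 kcal/mol. For its second model, going from the gas phase to the SMD (solvation model based on density) continuum model of acetonitrile at B3LYP-D3(BJ)/def2-SVP, in electronic energy, lowers the barrier, counted from the reactant at its lowest located minimum, by 1.2 kcal/mol. Then the other solvent: going from the gas phase to a conductor-like polarizable continuum model of toluene at B3LYP-D3(BJ)/def2-SVP, in electronic energy, moves the barrier, counted from the reactant at its lowest located minimum, by 0.8 kcal/mol, which counts as about the same. For its second model, going from the gas phase to the SMD (solvation model based on density) continuum model of toluene at B3LYP-D3(BJ)/def2-SVP, in electronic energy, moves the barrier, counted from the reactant at its lowest located minimum, by 0.6 kcal/mol, which counts as about the same.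

Where does the step lead? The step has a -22.2 kcal/mol reaction energy in electronic energy between the minima at the two ends of the path at ωB97M-V/def2-TZVP//B3LYP-D3(BJ)/def2-SVP in the gas phase. The opening shows a -25.5 kcal/mol reaction energy in electronic energy between the minima at the two ends of the path at B3LYP-D3(BJ)/def2-SVP in the gas phase.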